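In `[H]/N=[C:7](/N)[N:4](N)/[CH:2]=[N:1]/[H]>>[H]/N=[C:7](/N)[NH:1]/[CH:2]=[N:4]/N`, C7-N1 has to form and N4-C7 has to break. The class of this step gathers steps that start from one molecule, drawn from two public data sets and recomputed alike, in each of which, as here, a carbon-nitrogen bond forms, a carbon-nitrogen bond breaks, a carbon-nitrogen single bond becomes a double bond and a carbon-nitrogen double bond becomes a single bond. Of a structure only the changing bonds, and which of them have an atom in common, decide on membership; 9 non-hydrogen atoms is the largest member's size.

What is the starting molecule? It is an open chain with no ring, `[H]/N=C(/N)N(N)/C=N/[H]`, holding two carbons and five nitrogens.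

Which groups sit at the reacting atoms? C7 carries three nitrogens: an imine nitrogen bearing one hydrogen, an amino group, and N4. N4 bears C7, C2 and an amino group of its own, and it has no hydrogen. C2 bears one hydrogen and is double-bonded to N1, and N1 bears one hydrogen.

What changes at these four atoms? N4-C7 breaks and C7-N1 forms, which carries C7 from N4 to N1, the two nitrogens on C2. In the same step N4-C2 rises to a double bond and C2-N1 drops to a single bond.

What is new in the product? In `[H]/N=[C:7](/N)[NH:1]/[CH:2]=[N:4]/N`, N1 bears C7, C2 and one hydrogen, and N4, now double-bonded to C2, bears only its amino group.

On geometries from B3LYP-D3(BJ)/def2-SVP throughout: electronic energies in the gas phase, with barriers from the minimum at the reactant end of the path.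

55.5 kcal/mol at B3LYP/def2-SVP, 56.0 kcal/mol at B3LYP-D3(BJ)/def2-SVP: this step's barrier moves by +0.5 kcal/mol between the two. For that change the class's median is 0.0 kcal/mol over 83 steps computed alike; eight of ten lie between -0.8 kcal/mol and +0.7 kcal/mol; this step lies inside that span. A small median move, 0.0 kcal/mol: the allowance is what to mind; for a next step of this class computed alike, add the class's median to its barrier at B3LYP/def2-SVP and allow 0.8 kcal/mol either way for the barrier at B3LYP-D3(BJ)/def2-SVP: the sum lay that near in eight of ten or more of the steps counted. Taken as it is, this step's barrier at B3LYP/def2-SVP misses the one at B3LYP-D3(BJ)/def2-SVP by 0.5 kcal/mol; adding the median gives 55.5 kcal/mol and leaves 0.5 kcal/mol: within the allowance. This step is itself among the 83 steps counted.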